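On the triazine `CC(=O)[c:8]1nc[cH:6][n:3][n:1]1`, C8 carries an acetyl group and has N1 and an unlabelled ring nitrogen as its ring neighbours, while C6 carries a hydrogen and has N3 and a ring carbon bearing hydrogen as its ring neighbours. C8 and C6 stand opposite each other in the ring, with N1 and N3 between them on one side. The alkyne `c1ccc(C[C:2]#[CH:7])nc1` is terminal: C7 carries a hydrogen, and C2 carries a methylene group that links it to a pyridine ring at the carbon next to the pyridine nitrogen. The reaction as drawn is `CC(=O)[c:8]1nc[cH:6][n:3][n:1]1.c1ccc(C[C:2]#[CH:7])nc1>>CC(=O)[c:8]1nc[cH:6][cH:7][c:2]1Cc1ccccn1.[N:3]#[N:1]`.

The step drawn here, read from left to right, is a Diels-Alder reaction of a triazine or pyridazine with an alkyne in which dinitrogen leaves in the same kinetic step. From the saddle point the path followed at this level leads down to the aromatic ring and dinitrogen; at the bicyclic adduct's geometry, far below the saddle point, it crosses a nearly flat shelf, falling only a little, without stopping at a minimum: on this path cycloaddition and loss of dinitrogen are one step.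

Two bonds form, C8-C2 and C6-C7, and two break, C8-N1 and N3-C6. N1 and N3 leave the ring as dinitrogen, and the N1-N3 bond is the triple bond of that molecule. C2-C7, a triple bond in the alkyne, is a ring bond in `CC(=O)[c:8]1nc[cH:6][cH:7][c:2]1Cc1ccccn1`. The C8-C2 bond places the acetyl group and the methylene group on neighbouring ring carbons of this product, and the C6-C7 bond joins two carbons that each bear a hydrogen. The unlabelled nitrogen of the triazine is the nitrogen of the new pyridine ring.

As its zero a barrier has the separated molecules; the level is B3LYP-D3(BJ)/def2-SVP throughout, and the kind of energy is electronic; a solvent model enters by single points alone, on the geometries optimised in the gas phase. The barrier of this step is 18.6 kcal/mol in a conductor-like polarizable continuum model of acetonitrile, 19.6 kcal/mol in the SMD (solvation model based on density) continuum model of acetonitrile, a shift of +1.0 kcal/mol with the change of model. Taking the 208 counted steps of the class together, the median of the shifts is +0.9 kcal/mol, and +0.4 kcal/mol to +1.4 kcal/mol is the span of eight in ten; this step belongs to those counted and lies within that span. Should a further step of the class come up, add 0.9 kcal/mol to its barrier in the conductor-like model of acetonitrile to estimate the one in the SMD model of acetonitrile; that estimate has a margin of 0.5 kcal/mol, the span's greatest distance from the median; the margin tells how well the one model's barrier can stand in for the other's, nothing on either model's accuracy; the margin of this class is larger than half of its median shift (0.5 kcal/mol against 0.9 kcal/mol): in eight of ten counted steps the barrier shifts the same way, by +0.4 kcal/mol at one end and +1.4 kcal/mol at the other. With this step's own numbers the rule reads 18.6 kcal/mol plus 0.9 kcal/mol, or 19.5 kcal/mol, while the SMD model of acetonitrile gives 19.6 kcal/mol, and that leaves 0.1 kcal/mol, inside the margin; with nothing added the gap would be 1.0 kcal/mol.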